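Start with what the forecaster could see: the two drawn structures, the list of bonds that change, and the question. What could it not see? Any length, any energy, any bond order from the calculation. You are in the same seat for a moment, so look at the drawing with me: `COC(=O)[CH:7]=[N+:2]=[N-:8].FC(F)(F)[C:9]#[CH:5]>>COC(=O)[C@H:7]1[N:2]=[N:8][C:9](C(F)(F)F)=[CH:5]1`.

To fix the names, partner A is `COC(=O)[CH:7]=[N+:2]=[N-:8]`, which bears N2, C7 and N8, and partner B is `[CH:5]#[C:9]C(F)(F)F`, which bears C5 and C9. Two bonds form, C7-C5 and N8-C9, and the product is a ring of five atoms. C7 carries the ester group, and C9 carries the trifluoromethyl group, while C5 is the end of the alkyne that bears a hydrogen.

How did the reasoning go from there? The forecaster reasoned that C7 is the nucleophilic end of partner A. It reasoned that C5 is the carbon made most electrophilic by the trifluoromethyl group next door. N8 was thought to be the weaker nucleophilic end, and C9 was thought to be the less electrophilic carbon. From this the forecaster expected the carbon-carbon contact to be the tighter of the two at the transition state, and it expected the nitrogen-carbon contact to be clearly the longer one. On the barrier, the forecaster argued that the ester group would make partner A less nucleophilic, while the trifluoromethyl group would make partner B more reactive, so that the two effects should partly cancel. It also thought that a linear alkyne would have to bend toward the ring, which should cost something. The forecaster judged that both new bonds would still be long and the fragments largely intact, so the transition state should come early on a path expected to release considerable energy.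

Now to the optimised saddle point, where the reacting atoms make a ring of five atoms, with the ester carbonyl group turned s-trans to the C7-N2 double bond. What does the carbon-carbon contact look like there? The geometry has C7-C5 at 2.19 Å at the transition state, and the forecast of 2.25 Å for C7-C5 was 0.06 Å too long, which counts as a hit. The other contact appears as N8-C9 at 2.30 Å. The forecast of 2.55 Å for N8-C9 was 0.25 Å too long.

How high is the climb? A word on conventions before any energy: barriers are counted from the complex of the two partners; unless something else is named they are given in enthalpy, in the gas phase, at ωB97M-V/def2-TZVP//B3LYP-D3(BJ)/def2-SVP. The calculation finds a 19.4 kcal/mol barrier in enthalpy above the complex of the two partners at ωB97M-V/def2-TZVP//B3LYP-D3(BJ)/def2-SVP in the gas phase. On this height, the blind forecast of 18.0 kcal/mol for the barrier in enthalpy above the complex of the two partners at ωB97M-V/def2-TZVP//B3LYP-D3(BJ)/def2-SVP in the gas phase was 1.4 kcal/mol too low, which counts as a hit.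

One question is left: where on the path does the saddle point sit? For that you need bond orders, and bond orders are Wiberg bond orders in the IAO basis and charges are IAO charges, at B3LYP-D3(BJ)/def2-SVP. By that count, C7-C5 has made 32% of its change in bond order at the transition state, and N8-C9 has made 23% of its change in bond order. The two forming bonds have made 27% of their change in bond order on average. As to the position, the blind forecast that the transition state would be early holds: the transition state is early.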